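`N#C[C@H]1[C@H](Cl)[C@H:3]2[C:4](=O)[O:2][C@@H:8]1[CH:5]=[CH:1]2>>O=[C:4]=[O:2].N#C[C@H]1[C@H](Cl)[CH:3]=[CH:1][CH:5]=[CH:8]1`

`CO[C@@H]1[C@@H](C#N)[C@@H:8]2[CH:5]=[CH:1][C@H:3]1[C:4](=O)[O:2]2>>O=[C:4]=[O:2].CO[C@@H]1[C@@H](C#N)[CH:8]=[CH:5][CH:1]=[CH:3]1`

The two reactions shown share their class: either one, taken from left to right as drawn, is a retro-Diels-Alder loss of carbon dioxide from the bicyclic adduct of a 2-pyrone and an alkene.

One group separates the two reactions: where the chloro member has a chlorine atom on a ring carbon, the methoxy member has a methoxy group on the corresponding ring carbon. The left-hand side of each reaction is one bicyclic molecule; the right-hand side is two molecules, carbon dioxide and a six-membered carbon ring with two carbon-carbon double bonds. On the left-hand side, a bridge made of the carbonyl carbon C4 and the oxygen O2 links C3 to C8, and C1 and C5 are joined by the one ring double bond. The same labelled atoms carry the changes in both members. C3-C4 breaks and C8-O2 breaks, and C4 and O2 stand in the carbon dioxide of the right-hand side, where O2-C4 rises to a double bond. In the ring, C3-C1 rises to a double bond, C5-C8 rises to a double bond, and C1-C5 drops to a single bond. The changed group stands on none of these atoms. Its ring carbon is bonded to C3 on both sides of each reaction, so the chlorine atom and the methoxy group each sit next to C3, one carbon away from it.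

Lower means further towards the negative; at 1.0 kcal/mol or less apart, two reaction energies are too close to call; reactants and products keep the structures optimised at B3LYP-D3(BJ)/def2-SVP, at whichever level their energy is computed; right-hand side less left-hand side, taken between the separate, relaxed molecules of the two sides: that is either member's reaction energy; what is compared throughout is the electronic reaction energy in the gas phase.

The chloro member has a reaction energy of -6.7 kcal/mol at B3LYP-D3(BJ)/def2-SVP, the methoxy member one of -3.5 kcal/mol: a difference of 3.2 kcal/mol, and the chloro member lies lower.

Taken at ωB97M-V/def2-TZVP, the reaction energy is -5.0 kcal/mol in the chloro member's case and -2.3 kcal/mol in the methoxy member's: a difference of 2.7 kcal/mol, and the chloro member lies lower.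

The difference, the methoxy member's reaction energy less the chloro member's, is what a formal exchange would cost or give: the methoxy member's reaction forwards together with the chloro member's backwards.

On going from B3LYP-D3(BJ)/def2-SVP to ωB97M-V/def2-TZVP the reaction energy of the chloro member shifts by +1.7 kcal/mol, the one of the methoxy member by +1.2 kcal/mol: the difference goes from +3.2 kcal/mol to +2.7 kcal/mol, a change of 0.5 kcal/mol.

The count for this class covers 115 pairs built from 117 reactions: 0.4 kcal/mol is the median size of a difference's change, 1.4 kcal/mol that of a reaction energy's shift; in eight pairs out of ten the change is 0.7 kcal/mol or less; a lower member is named at B3LYP-D3(BJ)/def2-SVP in 53 pairs; at ωB97M-V/def2-TZVP that member stays lower in 46, gives way in none, and the call is too close in 7; this pair was itself counted for the class.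

For a pair of the class that was not counted, estimate the difference at ωB97M-V/def2-TZVP by the one at B3LYP-D3(BJ)/def2-SVP; eight times out of ten the two lie within 0.7 kcal/mol; the lower member stays the lower in 46 of 53 pairs that can be ranked; a difference changes by 0.4 kcal/mol in the median, a reaction energy on its own shifts by 1.4 kcal/mol: at least twice as much; what is measured is the change of level, not the error of either level.

Carried over unchanged, this pair's difference would be off by 0.5 kcal/mol, within the 0.7 kcal/mol allowed; the ranking is the same both times: the chloro member lies lower at B3LYP-D3(BJ)/def2-SVP and at ωB97M-V/def2-TZVP.

How often such an estimate holds was counted on some computed cases of the class; for further cases it may hold less often.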